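`C[CH:1]=[C:4]=O.N#Cc1cccc([CH:6]=[O:7])c1>>C[C@@H:1]1[C:4](=O)[O:7][C@H:6]1c1cccc(C#N)c1`

`O=[C:4]=[CH:1]F.N#Cc1cccc([CH:6]=[O:7])c1>>N#Cc1cccc([C@@H:6]2[C@@H:1](F)[C:4](=O)[O:7]2)c1`

As drawn, from left to right, either reaction is a [2+2] cycloaddition of a ketene with a carbonyl compound to a beta-lactone.

Both reactions use the same aldehyde: a benzene ring carrying the aldehyde group, with C6 as its carbon and O7 as its oxygen, and a cyano group meta to it. The partner in each is a ketene. C4 is its middle carbon, double-bonded to C1 on one side and to its own oxygen on the other, and C1 carries one hydrogen and one further group. In the methyl member and the fluoro member alike, two new bonds form: C1-C6 joins the outer ketene carbon to the aldehyde carbon, and C4-O7 joins the middle ketene carbon to the aldehyde oxygen. Nothing breaks outright: C1-C4 drops to a single bond, and C6-O7 drops to a single bond. The cyano group takes no part in these bond changes.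

The one change is the group on C1: a methyl group in the methyl member, a fluorine atom in the fluoro member. It stands directly on an atom that gains a bond. Each product is a beta-lactone, a four-membered ring with one oxygen in it. The ring runs C1, C4, O7, C6 and back to C1; C4 keeps its oxygen as the carbonyl, and C6 carries the cyano-bearing benzene ring.

The geometries come from B3LYP-D3(BJ)/def2-SVP for both levels; either member's barrier starts from the separated molecules; no lower barrier is named where the two lie within 1.0 kcal/mol; the kind of energy and the medium stay the same throughout: electronic energy, in the gas phase.

At B3LYP-D3(BJ)/def2-SVP, the methyl member has a barrier of 16.4 kcal/mol and the fluoro member one of 6.3 kcal/mol; between the two lies a gap of 10.1 kcal/mol, the fluoro member being the lower.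

At B3LYP-D3(BJ)/def2-TZVP one finds a barrier of 19.0 kcal/mol for the methyl member and of 8.2 kcal/mol for the fluoro member; between the two lies a gap of 10.8 kcal/mol, the fluoro member being the lower.

The change from B3LYP-D3(BJ)/def2-SVP to B3LYP-D3(BJ)/def2-TZVP moves the methyl member's barrier by +2.6 kcal/mol and the fluoro member's by +1.9 kcal/mol: the gap (the fluoro member's barrier less the methyl member's) goes from -10.1 kcal/mol to -10.8 kcal/mol and so moves by 0.7 kcal/mol.

Over 461 counted pairs, made of 357 reactions of this class, 2.8 kcal/mol is the median size of a barrier's move and 0.4 kcal/mol that of a gap's; eight of ten gaps move by 0.8 kcal/mol or less; where the gap is called at B3LYP-D3(BJ)/def2-SVP, in 338 pairs, the order holds at B3LYP-D3(BJ)/def2-TZVP in 323, turns in none and is too close to call in 15; this pair is among those counted.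

Should a further pair of this class come up, what the gap is at B3LYP-D3(BJ)/def2-SVP serves as the estimate at B3LYP-D3(BJ)/def2-TZVP, and eight of ten stay within 0.8 kcal/mol of that; a barrier by itself moves by 2.8 kcal/mol in the median, at least twice as far as a gap (0.4 kcal/mol); these numbers leave aside how near either level comes to the truth.

With 0.7 kcal/mol, the move of this pair's gap lies within the allowance of 0.8 kcal/mol; the pair's order holds: the fluoro member has the lower barrier at B3LYP-D3(BJ)/def2-SVP and at B3LYP-D3(BJ)/def2-TZVP.

How often such an estimate holds was counted on some computed cases of the class; for further cases it may hold less often.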